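`CCOC(=O)/[CH:8]=[CH:4]/[O:2][CH2:6][C:7]#[CH:1]>>CCOC(=O)[C@H:8]([CH:1]=[C:7]=[CH2:6])[CH:4]=[O:2]`

`F/[CH:8]=[CH:4]/[O:2][CH2:6][C:7]#[CH:1]>>F[C@@H:8]([CH:1]=[C:7]=[CH2:6])[CH:4]=[O:2]`

Taken from left to right as drawn, the one reaction is a propargyl Claisen-type [3,3]-sigmatropic rearrangement to an allene and so is the other.

Same in both members: on the left-hand side O2 links two carbons, C6 of a propargyl chain whose alkyne is C7-C1, and C4, the alkene carbon double-bonded to C8. On the right-hand side both members are aldehydes that also carry an allene: C4 is the aldehyde carbon, and C1, C7 and C6 make up the allene, with C6 as its methylene end. C8 there is a saturated carbon bonded to C4, to C1, to one hydrogen and to the varied group.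

Bond ledger, the same for both members. C8-C1 forms, a bond the left-hand side lacks. O2-C6 breaks, which leaves O2 bonded to C4 alone. C4-O2 rises to a double bond. C6-C7 rises to a double bond. C8-C4 drops to a single bond. C7-C1 is triple on the left-hand side and double on the right-hand side.

The one changed group: the ethoxycarbonyl member has an ethoxycarbonyl group on C8, bonded through its carbonyl carbon; the fluoro member has a fluorine on C8. On both sides of each reaction the group sits directly on C8, an atom whose bonds change: on the left-hand side C8 is an alkene carbon, on the right-hand side the carbon holding the new bond to C1.

What is compared throughout is the electronic reaction energy in the gas phase; both reaction energies are defined alike: the difference between the reactant and the product, each at its lowest located minimum, with the left-hand side subtracted; at neither level is a structure relaxed again: reactants and products stand as optimised at B3LYP-D3(BJ)/def2-SVP; which member has the lower, that is the more negative, reaction energy is said only for differences above 1.0 kcal/mol.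

The reaction energies at B3LYP/def2-SVP are -14.0 kcal/mol (the ethoxycarbonyl member) and -26.2 kcal/mol (the fluoro member), so that the fluoro member lies 12.2 kcal/mol lower.

The ethoxycarbonyl member's reaction energy at B3LYP-D3(BJ)/def2-SVP amounts to -15.9 kcal/mol, the fluoro member's to -26.6 kcal/mol: the fluoro member is lower in reaction energy by 10.7 kcal/mol.

The difference, the fluoro member's reaction energy less the ethoxycarbonyl member's, is itself a reaction energy: that of a formal exchange, the fluoro member's reaction run forwards and the ethoxycarbonyl member's run backwards.

Between B3LYP/def2-SVP and B3LYP-D3(BJ)/def2-SVP the shifts in reaction energy are -1.9 kcal/mol for the ethoxycarbonyl member, -0.4 kcal/mol for the fluoro member: the difference goes from -12.2 kcal/mol to -10.7 kcal/mol, a change of 1.5 kcal/mol.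

The count for this class covers 79 pairs built from 54 reactions: 0.8 kcal/mol is the median size of a difference's change, 1.9 kcal/mol that of a reaction energy's shift; in eight pairs out of ten the change is 1.5 kcal/mol or less; a lower member is named at B3LYP/def2-SVP in 72 pairs; at B3LYP-D3(BJ)/def2-SVP that member stays lower in 67, gives way in none, and the call is too close in 5; that count includes this pair.

For one more pair from the class, the difference at B3LYP/def2-SVP serves as the estimate at B3LYP-D3(BJ)/def2-SVP, to within 1.5 kcal/mol eight times out of ten; the ranking is kept in 67 of 72 ranked pairs; for a single reaction energy the median shift is 1.9 kcal/mol, two times the difference's 0.8 kcal/mol or more; the counts compare one setting with the other and give no verdict on either level.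

Held against that rule, this pair's difference changes by 1.5 kcal/mol, within the rule's 1.5 kcal/mol; the ranking is the same both times: the fluoro member lies lower at B3LYP/def2-SVP and at B3LYP-D3(BJ)/def2-SVP.

How often such an estimate holds was counted on some computed cases of the class; for further cases it may hold less often.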